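I read the bonds off `CN(C)C(=O)[C:7]1=[CH:6][C@@H:2](C)[S:5](=O)(=O)[CH2:3]1>>CN(C)C(=O)[C:7](/[CH:6]=[CH:2]/C)=[CH2:3].O=[S:5]=O`. C2-S5 breaks. C3-S5 breaks. C2-C6 rises to a double bond. C7-C3 rises to a double bond. C6-C7 drops to a single bond. The ring as drawn has five atoms: S5, C2, C6, C7 and C3. C2 carries a methyl group and C7 carries the dimethylamide group. S5 leaves with both of its oxygens, and the four carbons stay joined as a chain, C2, C6, C7, C3.

As drawn, from left to right, this step is a cheletropic loss of sulfur dioxide from a 3-sulfolene to a diene.

I commit to one set of structures now. The saddle point and the minima on both sides were optimised at B3LYP-D3(BJ)/def2-SVP, and every other level here is a single point on those geometries. That leaves me with open questions. How high is the barrier? How far does that number differ from level to level? And which way does each shift go?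

I fix the convention before I touch an energy: unless something else is named, an energy here is an electronic energy at B3LYP-D3(BJ)/def2-SVP in the gas phase, and a barrier is counted from the reactant at its lowest located minimum. For the geometry's own level, the calculation gives an 18.1 kcal/mol barrier in electronic energy above the reactant at its lowest located minimum at B3LYP-D3(BJ)/def2-SVP in the gas phase.

Now the single points, one functional after another, one basis set after another. The opening single point brings a 19.6 kcal/mol barrier in electronic energy above the reactant at its lowest located minimum at B3LYP/6-31G(d)//B3LYP-D3(BJ)/def2-SVP in the gas phase. Next comes a 20.3 kcal/mol barrier in electronic energy above the reactant at its lowest located minimum at B3LYP-D3(BJ)/6-31G(d)//B3LYP-D3(BJ)/def2-SVP in the gas phase. I change functional and basis set here, and I write down a 27.8 kcal/mol barrier in electronic energy above the reactant at its lowest located minimum at ωB97X-D/6-311+G(d,p)//B3LYP-D3(BJ)/def2-SVP in the gas phase. I keep that functional, take another basis set and arrive at a 31.9 kcal/mol barrier in electronic energy above the reactant at its lowest located minimum at ωB97X-D/def2-TZVP//B3LYP-D3(BJ)/def2-SVP in the gas phase.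

Now the two ends of the step. How far apart do the separated sides lie? I begin with the geometry's own level and note a reaction energy in electronic energy between the separate, relaxed molecules of the two sides at B3LYP-D3(BJ)/def2-SVP in the gas phase that comes to 10.1 kcal/mol. The opening single point brings a reaction energy in electronic energy between the separate, relaxed molecules of the two sides at B3LYP/6-31G(d)//B3LYP-D3(BJ)/def2-SVP in the gas phase that comes to 4.7 kcal/mol. Next I note a reaction energy in electronic energy between the separate, relaxed molecules of the two sides at B3LYP-D3(BJ)/6-31G(d)//B3LYP-D3(BJ)/def2-SVP in the gas phase that comes to 12.5 kcal/mol. The change of functional and basis set gives a reaction energy in electronic energy between the separate, relaxed molecules of the two sides at ωB97X-D/6-311+G(d,p)//B3LYP-D3(BJ)/def2-SVP in the gas phase that comes to 13.0 kcal/mol. The remaining basis set gives a reaction energy in electronic energy between the separate, relaxed molecules of the two sides at ωB97X-D/def2-TZVP//B3LYP-D3(BJ)/def2-SVP in the gas phase that comes to 17.0 kcal/mol.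

Back to the saddle point, and I set each barrier beside the geometry's own level, in the same sequence. Going from B3LYP-D3(BJ)/def2-SVP to B3LYP/6-31G(d)//B3LYP-D3(BJ)/def2-SVP, in electronic energy in the gas phase, raises the barrier, counted from the reactant at its lowest located minimum, by 1.5 kcal/mol. For the second single point, going from B3LYP-D3(BJ)/def2-SVP to B3LYP-D3(BJ)/6-31G(d)//B3LYP-D3(BJ)/def2-SVP, in electronic energy in the gas phase, raises the barrier, counted from the reactant at its lowest located minimum, by 2.2 kcal/mol. For the third, going from B3LYP-D3(BJ)/def2-SVP to ωB97X-D/6-311+G(d,p)//B3LYP-D3(BJ)/def2-SVP, in electronic energy in the gas phase, raises the barrier, counted from the reactant at its lowest located minimum, by 9.7 kcal/mol. And for the fourth, going from B3LYP-D3(BJ)/def2-SVP to ωB97X-D/def2-TZVP//B3LYP-D3(BJ)/def2-SVP, in electronic energy in the gas phase, raises the barrier, counted from the reactant at its lowest located minimum, by 13.8 kcal/mol.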